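How high is the pass that a single hydrogen has to cross in this step: `C[CH2:6][C:7][O:3]C>>C/[CH:6]=[CH:7]/[O:3]C`?

The step drawn here, read from left to right, is a 1,2-shift of hydrogen in a singlet carbene.

Read the two sides atom by atom. On the left, C7 is bonded to C6 and O3 and carries no hydrogen, and O3 belongs to a methoxy group. C6 carries H6, a second hydrogen and a methyl group. On the right, the former H6 is bonded to C7. One bond forms, H6-C7, and one breaks, H6-C6. C6-C7, single on the left and double on the right, rises to a double bond. C7-O3 is drawn single on both sides. Three things have to be known before any energy can mean much: where H6 stands at the saddle point, how far the bonds around it have changed, and what happens to the charge on the three atoms involved.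

Start with the distances. The reactant has H6-C6 at 1.11 Å at the reactant end of the path, and the product has H6-C7 at 1.10 Å at the product end of the path. Between these two ends, the optimised saddle point has lengths of 1.31 Å for H6-C7 and 1.34 Å for H6-C6 at the transition state. Which motion carries H6 across? This structure has a single imaginary frequency of 1365i cm-1. Of the stretching of the two forming and breaking bonds in the imaginary mode, H6-C6 makes up 65%.

How far has the bonding moved at that point? The bond orders are of Wiberg's kind, in the IAO basis and the charges are IAO charges, at B3LYP-D3(BJ)/def2-SVP. H6-C7 has covered 49% of the way to its product bond order at the transition state, and H6-C6 has covered 52% of the way to its product bond order. Where, then, does the saddle point lie between the two ends? The two forming and breaking bonds have made 51% of their change in bond order on average, and the saddle point is central. What of the bonds next to the moving hydrogen? The calculation has C6-C7 with a bond order of 1.44 at the transition state and C7-O3 with a bond order of 1.19. Does the path pause anywhere on the way? Along the path the bonds change in one stage.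

Now the charge, atom by atom, since each one has to be compared with its own starting value. H6 carries 0.12 e on H6 at the reactant end of the path and then 0.22 e on H6 at the transition state. C6 carries -0.27 e on C6 at the reactant end of the path and then -0.16 e on C6 at the transition state. C7 carries -0.01 e on C7 at the reactant end of the path and then -0.11 e on C7 at the transition state.

The height of the pass is still open, and so is the place where the step ends. Unless something else is named, an energy here is a free energy (harmonic, 1 atm) at B3LYP-D3(BJ)/def2-TZVP on geometries from B3LYP-D3(BJ)/def2-SVP in the gas phase, and a barrier is counted from the minimum at the reactant end of the path. To reach the saddle point, the path has to cross a 20.0 kcal/mol barrier in free energy (harmonic, 1 atm) above the minimum at the reactant end of the path at B3LYP-D3(BJ)/def2-TZVP//B3LYP-D3(BJ)/def2-SVP in the gas phase. And where does the step end? It closes with a reaction energy in free energy (harmonic, 1 atm) between the minima at the two ends of the path at B3LYP-D3(BJ)/def2-TZVP//B3LYP-D3(BJ)/def2-SVP in the gas phase that comes to -47.1 kcal/mol.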